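The question: how high is the barrier of the step `CO[c:7]1[cH:3][cH:6]c(=O)o[cH:5]1.C[C:1]#[C:8]C(F)(F)F>>CO[C:7]1=[CH:3][C@H:6]2C(=O)O[C@@H:5]1[C:1](C)=[C:8]2C(F)(F)F`, how long are its two forming bonds at the transition state, and where on the path does that transition state stand?

The forecaster was shown the structures, the bonds that change, the level, the medium and what was asked, and it was shown no number of the calculation. As drawn, from left to right, this step is a Diels-Alder reaction of a 2-pyrone with an alkyne. Partner A is `CO[c:7]1[cH:3][cH:6]c(=O)o[cH:5]1`, which bears C3, C5, C6 and C7, and partner B is `C[C:1]#[C:8]C(F)(F)F`, which bears C1 and C8. Partner A is a ring of six atoms with one ring oxygen and one carbonyl carbon. C5 stands next to the ring oxygen and C6 next to the carbonyl carbon, and the methoxy group sits on C7. Partner B carries a methyl group on C1 and a trifluoromethyl group on C8. Two new bonds must form, C6-C8 and C5-C1, and they tie C1 and C8 across the ring as a bridge of two carbons. In the product C3-C7 is drawn as a double bond, and C8-C1 is drawn as a double bond as well.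

The forecaster reasoned that partner A would give up delocalization energy on reacting. It thought an alkyne a poorer partner than an alkene. From these two points the forecaster inferred a barrier above the complex of the two partners. The forecaster reasoned that the methoxy group on C7 should make C5 the nucleophilic end of partner A. It reasoned that the trifluoromethyl group on C8 would polarize partner B. The forecaster expected this polarization to make C5-C1 the shorter and the more advanced of the two forming bonds. The forecaster concluded that both bonds would still be long at the transition state, and it pictured that transition state as early.

Now to the calculation, taking the geometry of the saddle point ahead of its energy. The path runs in one stage, and the saddle point has a single imaginary frequency of 413i cm-1. For the bond from C6 of the ring to the carbon that bears the trifluoromethyl group, the optimised structure has a C6-C8 distance of 2.33 Å at the transition state. The forecast of 2.40 Å for C6-C8 was 0.07 Å too long, which counts as a hit. At the other end of the bridge, between the ring carbon next to the oxygen and the carbon that bears the methyl group, the saddle point shows a C5-C1 distance of 2.24 Å. The forecast of 2.15 Å for C5-C1 was 0.09 Å too short, which counts as a hit. Next come a C6-C8 distance of 1.53 Å at the product end of the path and a C5-C1 distance of 1.53 Å. In the motion across the saddle point, of the stretching of the two forming bonds in the imaginary mode, C6-C8 makes up 38%.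

The orbitals of the two partners come next. Partner A has the HOMO of partner A at -6.1 eV at B3LYP-D3(BJ)/def2-SVP and the LUMO of partner A at -1.9 eV at B3LYP-D3(BJ)/def2-SVP. Partner B has the HOMO of partner B at -8.2 eV at B3LYP-D3(BJ)/def2-SVP and the LUMO of partner B at 0.1 eV at B3LYP-D3(BJ)/def2-SVP. Crossing between the partners, the gap from the HOMO of partner A to the LUMO of partner B at B3LYP-D3(BJ)/def2-SVP, 6.1 eV, and the gap from the HOMO of partner B to the LUMO of partner A at B3LYP-D3(BJ)/def2-SVP, 6.3 eV, are about the same.

The energies need a convention. For what comes now, energies are given in electronic energy at PBE0-D3(BJ)/def2-SVP//B3LYP-D3(BJ)/def2-SVP in the gas phase, unless something else is named, and a barrier is counted from the complex of the two partners. The price of bending each partner into its shape at the saddle point comes first. The electronic distortion energy of partner A at B3LYP-D3(BJ)/def2-SVP in the gas phase, 17.4 kcal/mol, is larger than that of partner B, 14.2 kcal/mol. In the balance against the separated molecules, the 17.4 kcal/mol of electronic energy to distort partner A, the 14.2 kcal/mol of electronic energy to distort partner B and the electronic interaction energy of -15.9 kcal/mol between them add up to the barrier of 15.7 kcal/mol in electronic energy above the separated molecules at B3LYP-D3(BJ)/def2-SVP in the gas phase. The climb from the complex comes out as a 22.0 kcal/mol barrier in electronic energy above the complex of the two partners at B3LYP-D3(BJ)/def2-SVP in the gas phase. One caution: in a basis of this size each partner borrows the other's basis functions once the two are close, which lowers the complex and the transition state by a few kcal/mol against the separated molecules (basis-set superposition). The path as a whole carries a -50.4 kcal/mol reaction energy in electronic energy between the minima at the two ends of the path at PBE0-D3(BJ)/def2-SVP//B3LYP-D3(BJ)/def2-SVP in the gas phase. For the step itself, the calculation arrives at a 19.2 kcal/mol barrier in electronic energy above the complex of the two partners at PBE0-D3(BJ)/def2-SVP//B3LYP-D3(BJ)/def2-SVP in the gas phase. The blind forecast of 24.0 kcal/mol for the barrier in electronic energy above the complex of the two partners at PBE0-D3(BJ)/def2-SVP//B3LYP-D3(BJ)/def2-SVP in the gas phase was 4.8 kcal/mol too high.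

What remains is the look of the transition state, and for that the bonds have to be weighed. Charges are IAO charges and bond orders are Wiberg bond orders in the IAO basis, at B3LYP-D3(BJ)/def2-SVP. The two forming bonds carry a bond order of 0.26 for C6-C8 at the transition state and a bond order of 0.31 for C5-C1. Three ring bonds of partner A stand at a bond order of 1.35 for C3-C7, a bond order of 1.44 for C6-C3 and a bond order of 1.32 for C7-C5. The bond between the two alkyne carbons stands at a bond order of 2.40 for C8-C1. Measured against the two ends of the path, C6-C8 stands at 27% of its change in bond order, and C5-C1 stands at 32% of its change in bond order. The two forming bonds have made 29% of their change in bond order on average. The blind forecast that the transition state would be early holds: the transition state is early.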